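Student: How does this open chain become a ring, and what does the closure cost?

Tutor: How far has the new carbon-carbon bond come when the molecule stands at the top of its barrier? Start with the drawing, `CC(=O)O[C:5](=[CH2:7])[N-:2][N+:4]#[C:1]c1ccccc1>>CC(=O)O[C:5]1=[N:2][N:4]=[C:1](c2ccccc2)[CH2:7]1`. As drawn, from left to right, this step is a 1,5-electrocyclisation of an N-vinyl nitrile imine.

Read the left side atom by atom. C7 is a methylene end, double-bonded to C5, and C5 also carries the oxygen of the acetate group. C5 is bonded to N2, which has a formal negative charge. N2 is bonded to N4, which has a formal positive charge, and N4 is triple-bonded to C1, the carbon that bears the phenyl ring. The product holds a five-membered ring, and it carries neither of those formal charges. Its ring atoms are C5, N2, N4, C1 and C7. One bond forms, C1-C7, and none breaks. Around it the drawing rearranges: C5-C7 drops to a single bond, N2-C5 rises to a double bond, and C1-N4 goes from triple to double.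

This leaves several open questions. How long is the new bond at the saddle point? Have the neighbouring bonds moved by then? Does charge pass between the two ends of the chain? And how high is the climb?

Take the geometry now. By bond order is meant the Wiberg bond order in the IAO basis, by charge the IAO charge, at B3LYP-D3(BJ)/def2-SVP. The optimised saddle point has C1-C7 at 2.43 Å at the transition state, and the finished ring has C1-C7 at 1.50 Å at the product end of the path. The new bond there shows a C1-C7 bond order of 0.31 at the transition state. C1-C7 has covered 26% of the way to its product bond order. And the three neighbouring bonds? The same structure has an N2-C5 bond order of 1.30, a C1-N4 bond order of 1.98 and a C5-C7 bond order of 1.52.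

What about charge at the two ends? The calculation places a charge of -0.42 e on C7 at the reactant end of the path and a charge of -0.40 e on C7 at the transition state. The opposite end carries a charge of 0.06 e on C1 at the reactant end of the path and a charge of 0.05 e on C1 at the transition state.

Where between reactant and product does this structure lie? The saddle point is early. Does anything interrupt the way there? The path has a single stage.

Now the cost. What follows is electronic energy at ωB97M-V/def2-TZVP on geometries from B3LYP-D3(BJ)/def2-SVP in the gas phase wherever nothing else is named, with each barrier counted from the reactant at its lowest located minimum. The closure has a 15.3 kcal/mol barrier in electronic energy above the reactant at its lowest located minimum at ωB97M-V/def2-TZVP//B3LYP-D3(BJ)/def2-SVP in the gas phase. Where does the step end? It ends with a reaction energy in electronic energy between the separate, relaxed molecules of the two sides at ωB97M-V/def2-TZVP//B3LYP-D3(BJ)/def2-SVP in the gas phase that comes to -49.7 kcal/mol.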